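The two reactants are `C=C=[C:8]=[CH2:7]`, a chain of four carbons joined by three cumulated double bonds, and `C[C:3](=O)[NH2:9]`, in which the carbonyl carbon C3 carries a methyl group, the carbonyl oxygen and the amino nitrogen N9. C7 is a terminal methylene carbon of the chain, and C8 is its neighbour, itself doubly bonded to the next carbon. In the product `C=C=[C:8]([C:3](C)=O)[CH2:7][NH2:9]` the acetyl group sits on C8 and the amino group on C7, and an allene unit remains beyond C8. Two new bonds are therefore needed: C3-C8 forms and N9-C7 forms. One bond of the amide is given up: C3-N9 breaks. The reacting atoms C3, N9, C7 and C8 make up a ring of four atoms at the transition state.

From the structures alone, the forecaster reasoned that the nitrogen would be the attacking site and the terminal carbon its natural target. It reasoned that negative charge left on C8 would be spread over the rest of the cumulated chain. The approach of N9 to C7 was therefore expected to open the sequence. The forecaster thought that C3 would become a readier target once the nitrogen lone pair was drawn into the new bond, so that C8 would then attack it. The amide bond was expected to give way only afterwards, because the forecaster judged its cleavage the costliest part of the process. The path was thus expected to run in two stages through one saddle point, nitrogen addition and then acyl transfer. The forecaster expected a transition state lying centrally on the path. The climb was expected to be costly, since the forecaster pictured a tight small ring, a cumulene giving up its conjugation, and an amide giving up its stabilisation with no catalyst or polar medium to help.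

Two conventions come before the numbers: bond orders are Wiberg bond orders in the IAO basis and charges are IAO charges, and energies are given in electronic energy at B3LYP-D3(BJ)/def2-SVP in the gas phase, unless something else is named, and a barrier is counted from the complex of the two partners. The place to look on the way up is the nitrogen, held between its old partner C3 and its new partner C7: at 25% of the stretch of the path in which the bonds change the electronic energy at B3LYP-D3(BJ)/def2-SVP in the gas phase is 53.0 kcal/mol above the complex of the two partners, with C3-C8 at 2.46 Å (bond order 0.07), N9-C7 at 1.88 Å (0.43), C3-N9 at 1.50 Å (0.89). The top of the path stands close by, where the calculation finds a 54.8 kcal/mol barrier in electronic energy above the complex of the two partners at B3LYP-D3(BJ)/def2-SVP in the gas phase. A single-point refinement on the same geometry yields a 55.8 kcal/mol barrier in electronic energy above the complex of the two partners at ωB97M-V/def2-TZVP//B3LYP-D3(BJ)/def2-SVP in the gas phase. On the height of the climb, the blind forecast of 47.0 kcal/mol for the barrier in electronic energy above the complex of the two partners at B3LYP-D3(BJ)/def2-SVP in the gas phase lies 7.8 kcal/mol under the calculated value. The blind forecast that the transition state would be central does not hold: judged by how far the bond changes have come, the transition state is early.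

Beyond the top, attention shifts to the acyl carbon C3 and its two contacts, to N9 and to C8: at 74% of the stretch of the path in which the bonds change the electronic energy at B3LYP-D3(BJ)/def2-SVP in the gas phase is 24.1 kcal/mol above the complex of the two partners, with C3-C8 at 1.78 Å (bond order 0.74), N9-C7 at 1.47 Å (0.99), C3-N9 at 1.95 Å (0.32). Now the sequence. The blind forecast that N9-C7 would change before C3-N9 along the path holds: along the path C3-N9 lags behind N9-C7. As for the two bonds at the acyl carbon, along the path C3-N9 and C3-C8 change together. Concerning the overall form of the path, the blind forecast that the path would run in two stages does not hold: along the path the bonds change in one stage.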